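What sits on the reacting atoms in `CC[C:5](C(=O)OC)=[N+:7]=[N-:8].c1coc([C:1]#[CH:9])n1>>CC[C@:5]1(C(=O)OC)[N:7]=[N:8][C:1](c2ncco2)=[CH:9]1`? C5 carries an ethyl group and a methyl ester group, and it is bonded to N7, which is bonded to the terminal N8. C1 carries the oxazole ring, and C9 carries a hydrogen.

As drawn, from left to right, this step is a 1,3-dipolar cycloaddition of a diazo compound to an alkyne.

Which bonds change? Two bonds form, C5-C9 and N8-C1, and a ring of five atoms closes that holds both nitrogens. C1-C9 drops from a triple to a double bond, C5-N7 drops to a single bond, and C5 becomes a stereocentre bearing the ethyl and ester groups.

How high should the barrier be? The forecaster reasoned that the ester would make the diazo carbon less nucleophilic than in a simple diazoalkane. It reasoned that the oxazole would pull density from C1. It expected the alkyne to be a poorer partner than an alkene of similar polarity because its in-plane pi bond would have to distort more. The ethyl and ester groups on C5 were expected to add some cost.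

How far downhill should the step run? The forecaster reasoned that two strong sigma bonds would replace one pi bond of the alkyne and the cumulated pi system of the diazo group. It expected the conjugated alkene and the azo linkage of the product to help. It expected the new ring and the quaternary C5 to cost something. On balance it judged the step to be downhill.

Now to the calculation. What follows is electronic energy at ωB97M-V/def2-TZVP on geometries from B3LYP-D3(BJ)/def2-SVP in the gas phase, with each barrier counted from the separated molecules, wherever nothing else is named. The saddle point in question has the ester carbonyl s-trans to the C5-N7 bond, with the reacting atoms in a ring of five atoms. For this saddle point the calculation gives a barrier of 15.0 kcal/mol in electronic energy above the separated molecules at ωB97M-V/def2-TZVP//B3LYP-D3(BJ)/def2-SVP in the gas phase. The blind forecast of 22.0 kcal/mol for the barrier in electronic energy above the separated molecules at ωB97M-V/def2-TZVP//B3LYP-D3(BJ)/def2-SVP in the gas phase came out 7.0 kcal/mol too high.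

How much does the barrier move from level to level? Level after level on the same structures (the saddle point and the minima on both sides, from B3LYP-D3(BJ)/def2-SVP), the barrier in electronic energy above the separated molecules in the gas phase reads 11.8 kcal/mol at B3LYP-D3(BJ)/def2-SVP, 14.8 kcal/mol at M06-2X/6-311+G(d,p), 10.6 kcal/mol at PBE0-D3(BJ)/def2-SVP and 15.0 kcal/mol at ωB97M-V/def2-TZVP. Now two of these levels, each against that of the geometries. Set against B3LYP-D3(BJ)/def2-SVP, M06-2X/6-311+G(d,p)//B3LYP-D3(BJ)/def2-SVP raises the barrier, counted from the separated molecules, by 3.0 kcal/mol; both barriers are in electronic energy in the gas phase. Set against B3LYP-D3(BJ)/def2-SVP, PBE0-D3(BJ)/def2-SVP//B3LYP-D3(BJ)/def2-SVP lowers the barrier, counted from the separated molecules, by 1.2 kcal/mol; both barriers are in electronic energy in the gas phase.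

Where does the step lead? The path ends with a -38.2 kcal/mol reaction energy in electronic energy between the minima at the two ends of the path at B3LYP-D3(BJ)/def2-SVP in the gas phase. The step shows a -44.5 kcal/mol reaction energy in electronic energy between the minima at the two ends of the path at ωB97M-V/def2-TZVP//B3LYP-D3(BJ)/def2-SVP in the gas phase. The separate molecules give a -51.3 kcal/mol reaction energy in electronic energy between the separate, relaxed molecules of the two sides at ωB97M-V/def2-TZVP//B3LYP-D3(BJ)/def2-SVP in the gas phase. The blind forecast of -36.0 kcal/mol for the reaction energy in electronic energy between the separate, relaxed molecules of the two sides at ωB97M-V/def2-TZVP//B3LYP-D3(BJ)/def2-SVP in the gas phase came out 15.3 kcal/mol too high.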